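We begin with what stays the same on both sides of the step: every bond, every ring and every substituent, with start and end drawn alike. On the board we put `O=S(C(C)(C)C)(Nc1c[c:1]([c:8]([cH:10]c1)-[c:4]1[c:7](c2cc(F)c(cc2[n:6]1[CH:9]1CCCC1)OC(F)F)[C:3](=O)N)[F:2])=O`, molecule A, and beside it `[c:11]1([C:12](O)=O)[c:16](-[c:13]2[cH:17]ccc[c:14]2F)[c:15]2cc(Cl)ccc2n1C(=O)c1ccccc1`, molecule B. The step, each time, is the passage of two joined aromatic rings through a common plane. Both drawings join a benzene ring to the pyrrole ring of an indole, and in both the indole carries an acyl group on the carbon next to the axis. What differs is the seat of the axis. In molecule A it leaves the indole carbon bonded to the ring nitrogen, which carries a cyclopentyl ring; the benzene ring there also holds a sulfonyl amino group with a tertiary butyl end. In molecule B it leaves the indole carbon one atom further along, between the ring junction and the acyl-bearing carbon, and the ring nitrogen carries a benzoyl group. The neural network potential OrbMol v2 gave both geometries and energies.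

We walk through molecule A edge by edge, and we write the flanks down first. Next to the axis of molecule A, C7 bears an acyl carbon, N6 bears a branched alkyl carbon, C1 bears a fluorine and C10 bears a hydrogen. Now we rotate the benzene ring on the board until the rings share a plane, and we pair the flanks. In the flat form of molecule A C7 lines up with C10, and N6 with C1. Where C7 of molecule A passes C10, the nearest approach is C3···H10 at 2.21 Å. We turn to the other edge of the same pass. Where N6 of molecule A passes C1, the nearest approach is H9···F2 at 1.94 Å. Both edges are on the board, and we read how the frame responds. The angle between the two ring planes of molecule A goes from about 65° in the starting form to 12° at the top of the barrier and to about 65° in the final form. The torsion C7-C4-C8-C1 of molecule A is 179° at the top of the barrier. The angle C4-C8-C1 of molecule A moves from 122° through 130° at the top of the barrier to 121°. C4-C8 of molecule A reads 1.49 Å at the top of the barrier, against 1.48 Å in the starting form and 1.47 Å in the final form. The group joined through C7-C3 of molecule A turns as well. That group is a primary amide, its nitrogen and oxygen both on C3. With the geometry written down, we turn to the energy. Barriers start from the starting form, in gas-phase electronic energy. We climb to a saddle point 20.3 kcal/mol above the start for molecule A. One starting conformer of each molecule was followed. End minus start of molecule A comes to 0.3 kcal/mol, and the two count as level. The potential was fitted to ωB97M-V with def2-TZVPD.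

Molecule B gets the same walk, with a carboxylic acid in the place of the amide. Of the four atoms beside the axis of molecule B, C15 belongs to a fused ring, C11 bears an acyl carbon, C17 bears a hydrogen and C14 bears a fluorine. We rotate again and pair the flanks. At the top of the barrier C11 of molecule B faces C17 and C15 faces C14. On the edge where C11 of molecule B faces C17, the closest contact at the top of the barrier is C12···H17 at 2.14 Å. We read the frame again. The angle between the two ring planes of molecule B goes from about 60° in the starting form to 2° at the top of the barrier and to about 55° in the final form. The group joined through C12-C11 of molecule B turns as well. Here that group is the carboxylic acid, with C12 holding both oxygens. The climb ends at a saddle point 12.5 kcal/mol above the start for molecule B. A single way over the top was located for each molecule, and more may exist. The end of molecule B lies at 0.1 kcal/mol against the start, which counts as level. From molecule B to molecule A the barrier goes up by 7.8 kcal/mol. Side by side on the board we have a cyclopentyl ring and an amide at the seat of molecule A, and a ring junction and a carboxylic acid at the seat of molecule B. These are different molecules, so a gap in barrier need not come from the axis alone.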